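Methyl groups on all three nitrogens, one hydrogen on each alkene carbon: that is what you see at the reacting atoms in `C/[N:3]=[N+:9](\C)[N-:6]C.C1[CH:2]=[CH:4]1>>C[N:3]1[N:9](C)[N:6](C)[C@H:4]2C[C@@H:2]12`. As drawn, from left to right, this step is a 1,3-dipolar cycloaddition of an azimine to an alkene.

What is the first molecule? `C/[N:3]=[N+:9](\C)[N-:6]C` is a chain of three nitrogens, N3, N9 and N6. N3 is joined to N9 by a double bond, and N9 is joined to N6 by a single bond. N9, the middle atom, carries the formal positive charge and N6 carries the formal negative charge. You count one methyl group on each of the three nitrogens, and none of them bears a hydrogen.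

And the second molecule? `C1[CH:2]=[CH:4]1` is a three-membered ring of carbons. Its double bond runs between C2 and C4, and the remaining ring atom is a methylene carbon bonded to both of them. Beyond the ring, C2 and C4 each bear one hydrogen.

Which bonds change? Look at the two ends of the nitrogen chain, N3 and N6, and at the two ends of the double bond, C2 and C4. N3-C2 forms, and N6-C4 forms. N3-N9 drops to a single bond, and C2-C4 drops to a single bond. N9-N6 is drawn single on both sides of the arrow.

What is new in `C[N:3]1[C@@H:2]2C[C@@H:4]2[N:6](C)[N:9]1C`? It has a five-membered ring of three nitrogens and two carbons, fused along C2-C4 to the three-membered carbon ring, and it carries no formal charges. N3 and N6 each now bear a ring carbon beside their methyl group and N9, and C2 and C4 are the two fusion carbons, each with its one hydrogen.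

Geometries from B3LYP-D3(BJ)/def2-SVP; on them electronic energies in the gas phase, barriers from the separated molecules. The barrier of this step: 16.6 kcal/mol at B3LYP/def2-SVP; 8.4 kcal/mol at B3LYP-D3(BJ)/def2-SVP; the move, -8.2 kcal/mol. Of its class 154 steps are computed alike: for them that move has a median of -10.3 kcal/mol, and eight of ten lie between -11.6 kcal/mol and -8.5 kcal/mol: this step lies over the upper end of that span. What to allow for on a next step of this class computed alike: 1.8 kcal/mol around the barrier at B3LYP/def2-SVP with the class's median added, as in eight of ten or more of these steps. This step's own sum, 6.3 kcal/mol, misses its barrier at B3LYP-D3(BJ)/def2-SVP by 2.1 kcal/mol: more than the allowance.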